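Four atoms form the ring at the saddle point, in this reaction: `C[CH:8]=O.C[C@H:1]1O[CH2:9]1>>C[C:8](=O)[C@@H:1](C)O[CH3:9]`. The bonds that change in this step: a carbon-carbon bond forms, a carbon-hydrogen bond forms, a carbon-carbon bond breaks and a carbon-hydrogen bond breaks; the members of its class, steps that start from two molecules, drawn from a public data set and recomputed here, share this pattern. In the steps of one class the same bonds change and the same ones share an atom; the members have at most 10 non-hydrogen atoms.

Round that ring the atoms run C8, H8, C9, C1. One molecule is acetaldehyde: C8 is its carbonyl carbon, bearing a methyl group, the doubly bonded oxygen and H8, the aldehyde hydrogen. The other is methyloxirane, an epoxide whose three-membered ring holds C1, C9 and one oxygen. C1 is the ring carbon with a methyl group and a hydrogen on it, and it is a stereocentre; C9 is the methylene carbon of the ring. C8-H8 breaks and C9-H8 forms: the aldehyde hydrogen ends up on the methylene carbon. C1-C9 breaks, which opens the epoxide at its carbon-carbon bond, and C1-C8 forms, joining the former aldehyde carbon to the substituted ring carbon. The product is an open-chain ketone and methyl ether. C8 is now a ketone carbon, bearing its methyl group, its oxygen and C1. C9 is now a methyl group on the ether oxygen. C1 bears C8 in place of C9, and in the drawn configurations C8 stands at the stereocentre where C9 stood.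

Measured from the separated molecules, the two barriers share one level, B3LYP-D3(BJ)/def2-SVP, which also gave geometries and harmonic frequencies; each gas counts as ideal, 1 atm, 298.15 K; in this class two molecules meet at the saddle point. From electronic to Gibbs free energy a barrier adds three changes: zero-point energy, thermal enthalpy, and entropy times minus the temperature. This step's barrier: 78.3 kcal/mol in electronic energy, 89.5 kcal/mol in free energy; the correction is +11.2 kcal/mol. By itself the entropy term is +12.4 kcal/mol: two molecules that moved freely are one unit at the saddle point, and that motion is now vibration. The class is counted over 85 steps: their median correction is +9.8 kcal/mol, and four in five of them fall between +8.4 kcal/mol and +11.1 kcal/mol; the step told here lies over that range. An estimate for a further step of the class: its electronic barrier and 9.8 kcal/mol on top, give or take 1.4 kcal/mol; at least four counted steps in five bear that out. Here: 88.1 kcal/mol by the sum, 89.5 kcal/mol by the calculation: 1.4 kcal/mol apart, inside the margin; the margin is the longer of that range's two sides from the median, so a step beyond the end nearer the median can still lie inside it. B3LYP-D3(BJ)/def2-SVP puts this step's electronic barrier too low: on the same geometries ωB97M-V/def2-TZVP gives 86.4 kcal/mol.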